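Student: How do I get from these two structures to a barrier and a reaction energy for the formyl shift?

Here is the problem as it is set. Take the step `O=[CH:9][NH:3][N:6]=[CH2:5]>>[H]/[N:3]=[N:6]/[CH2:5][CH:9]=O`. What are the barrier and the reaction energy of this step? The answer is wanted in the following convention. Bond orders (Wiberg, IAO basis) and IAO charges are ours, at B3LYP-D3(BJ)/def2-SVP on the geometries of the RGD1 data set. The saddle point and the energies are that set's own: electronic energies at B3LYP-D3/TZVP in the gas phase, each side as the set optimised it. The set assigned the saddle point to this reaction with a trained classifier, and it reports no path followed from it at a DFT level.

Begin with the drawn structures. In the reactant the formyl carbon C9 is bonded to N3, N3 is bonded to N6, and N6 is doubly bonded to the methylene carbon C5. In the product C9 is bonded to C5. So N3-C9 breaks and C9-C5 forms. In the drawings N3-N6 rises to a double bond and C5-N6 drops to a single bond. The reacting atoms C9, N3, N6 and C5 make a ring of four atoms at the transition state.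

What would one expect from the structures alone? The forecaster reasoned that a four-membered ring of partial bonds gives the migrating carbon poor overlap. It reasoned that the reactant has amide-type conjugation that the product lacks, so the barrier should be correspondingly large. The forecaster expected the breaking bond to be stretched and the forming carbon-carbon bond to be long, because it thought the acyl carbon carries partial positive character.

Now the saddle point itself. For the two distances the calculation gives 2.06 Å for C9-C5 and 1.70 Å for N3-C9 at the transition state. On the forming bond: the forecast of 2.15 Å for C9-C5 came out 0.09 Å too long, which counts as a hit. On the breaking bond: the forecast of 1.85 Å for N3-C9 came out 0.15 Å too long, which counts as a hit. On how far each has come: C9-C5 has made 46% of its change in bond order, and N3-C9 has made 46% of its change in bond order.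

Next the height. The calculation gives a barrier of 72.3 kcal/mol above the reactant. On this energy: the blind forecast of 46.0 kcal/mol for the barrier came out 26.3 kcal/mol too low. For the two sides the calculation gives a reaction energy of 23.8 kcal/mol. For the way back it gives a reverse barrier of 48.5 kcal/mol above the product.

Answer: a barrier of 72.3 kcal/mol above the reactant at B3LYP-D3/TZVP; a reaction energy of 23.8 kcal/mol at B3LYP-D3/TZVP.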